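What happens in the step `C(c1ccc(cc1)Cl)#CCn1c(c([CH:5]=[O:8])cc2c1cccc2)=O.C1CN2C(C1)=NN([C:6]2)c1ccccc1.CO>>O=c1n(c2c(cccc2)cc1[C@@H:5]([c:6]1n2CCCc2n[n+]1-c1ccccc1)[O-:8])CC#Cc1ccc(Cl)cc1.CO`, and how high is its barrier?

C5-C6 forms, joining C6 of the phenyltriazolylidene to C5 of the substrate, and O8-C5 drops to a single bond. The step is an addition of an N-heterocyclic carbene to an aldehyde, with methanol beside the oxygen.

C5 is the aldehyde carbon: it carries one hydrogen and O8, and it is bonded to a ring carbon next to the ring carbonyl of the substrate. The ring nitrogen bonded to that carbonyl carbon bears a chain of a methylene group, a carbon-carbon triple bond and a chlorophenyl ring. C6 carries no hydrogen and stands between two ring nitrogens. One of these nitrogens bears the phenyl group, and the other is shared by two fused five-membered rings. In the product as drawn, C5 is a stereocentre bearing hydrogen, O8, C6 and the ring carbon; O8 has a negative formal charge, and the nitrogen with the phenyl group has a positive one.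

Here the Wiberg bond orders come from GFN2-xTB. How far apart are C5 and C6 in the transition structure, and what bond orders do C5-C6 and O8-C5 have there? The calculation shows C5-C6 of length 2.04 Å in the transition state, with C5-C6 with a bond order of 0.39. Beside it stands O8-C5 with a bond order of 1.57. The bond formed between these two carbons comes to C5-C6 measuring 1.52 Å at the product end of the path.

How large is the barrier, and how do the two sides of the step compare in energy? For the energies, gas-phase electronic energy is meant, measured from the starting minimum; at the reactant end the molecules form one complex. The neural network potential OrbMol v2 gave energies and geometries. The potential was built to copy ωB97M-V with def2-TZVPD. The electronic energies were corrected by a small network trained on related steps at the potential's target DFT level. For this step the computation returns an activation barrier of 8.0 kcal/mol. The two sides are separated by a -1.0 kcal/mol reaction energy, from start to end of the path, the products staying together as one complex. The barrier starts from a single conformer and arrangement of the partners, and a lower one is not ruled out. A hydrogen bond that is not drawn joins a hydroxyl hydrogen of the methanol to O8 at all three points.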